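`CC(C)C(=O)[N:6]=[S@:4](C)[CH2:7][C:9](C)=[CH2:3]`

The bond to be made is C3-N6 and the bond to be broken is C7-S4, in the reaction `CC(C)C(=O)[N:6]=[S@:4](C)[CH2:7][C:9](C)=[CH2:3]>>CC(C)C(=O)[N:6]([CH2:3][C:9](C)=[CH2:7])[S:4]C`. The step drawn here, read from left to right, is a [2,3] rearrangement of an allyl sulfilimine to an N-allyl sulfenamide. The sulfilimine on the left has S4 at its centre, bonded to a methyl group and to the methylene carbon C7, with the sulfur-nitrogen bond drawn double to N6. S4 is drawn as a stereocentre. N6 carries an isobutyryl group, a carbonyl carbon bearing an isopropyl group, and has no further substituent. C7 is attached to C9, which bears a methyl group and is joined by a double bond to the terminal methylene carbon C3. The sulfenamide on the right has N6 bonded to three atoms: the carbonyl carbon, S4 and C3. S4 has two neighbours here, N6 and a methyl group, and it is drawn without a stereocentre; the sulfur-nitrogen bond is drawn single. C3 is a methylene carbon bonded to N6 and C9. C9-C7 rises to a double bond, with C7 as the terminal methylene carbon, and C3-C9 drops to a single bond. By reaction energy is meant the difference between the reactant and the product, each at its lowest located minimum; all energies are electronic energies in the gas phase; the geometries come from B3LYP-D3(BJ)/def2-SVP and stay the same at both levels. This step's reaction energy is -29.1 kcal/mol at B3LYP-D3(BJ)/def2-SVP and -20.9 kcal/mol at ωB97M-V/def2-TZVP; that is a shift of +8.2 kcal/mol. Among the 70 steps counted for this class, the median shift is +6.8 kcal/mol, with eight of ten between +5.8 kcal/mol and +8.2 kcal/mol; this step, one of those counted, lies at the upper end of that span. For a further step of this class, its reaction energy at B3LYP-D3(BJ)/def2-SVP plus 6.8 kcal/mol stands for the one at ωB97M-V/def2-TZVP, give or take 1.4 kcal/mol, as far as that span reaches from the median; such a margin covers the move from one level to the other and says nothing of the error left at the second. For this step the rule yields -29.1 kcal/mol plus 6.8 kcal/mol, that is -22.3 kcal/mol; the value computed at ωB97M-V/def2-TZVP is -20.9 kcal/mol; the difference, 1.4 kcal/mol, is inside the margin; without the median shift the two values lie 8.2 kcal/mol apart.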